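Two structures set this case up. The alkene `COB(OC)/[CH:8]=[CH:1]/C` has a hydrogen on each of its two reacting carbons and one further group on each: C8 holds the boron atom with its two methoxy groups, and C1 holds a methyl group. The partner `[N-:6]=[N+:9]=[O:2]` is nitrous oxide, a chain of three atoms with N9 in the middle bearing the formal positive charge, N6 at one end bearing the formal negative charge, and O2 at the other end. The two ends of the chain are the atoms that take up the new bonds.

Two bonds form on either path and a ring of five atoms closes; what differs is which end of the chain goes to which carbon. On the path called methyl-bearing carbon at oxygen, `[N-:6]=[N+:9]=[O:2].COB(OC)/[CH:8]=[CH:1]/C>>COB(OC)[C@H:8]1[N:6]=[N:9][O:2][C@@H:1]1C`, O2-C1 and N6-C8 form, and the boron-bearing C8 ends up beside nitrogen. On the path called methyl-bearing carbon at nitrogen, `[N-:6]=[N+:9]=[O:2].COB(OC)/[CH:8]=[CH:1]/C>>COB(OC)[C@@H:8]1[O:2][N:9]=[N:6][C@H:1]1C`, O2-C8 and N6-C1 form, and C8 ends up beside oxygen. On both paths C1-C8 drops to a single bond, and O2-N9 drops to a single bond. The two products, `COB(OC)[C@H]1N=NO[C@@H]1C` and `COB(OC)[C@@H]1ON=N[C@H]1C`, hold the same atoms joined differently in the ring.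

The forecaster reasoned that N6 would be the nucleophilic end of the chain and O2 the poorer donor end, which is probably mistaken, since the oxygen is usually taken as the nucleophilic end of nitrous oxide. From the alkene the forecaster reasoned, mistakenly, that boron would withdraw pi density from C8 and leave the largest share of the filled orbital on C1; in fact boron makes the far carbon, C1, the electron-poor one. The forecaster thought, also mistakenly, that the methyl group would enrich C1 further; that group actually pushes pi density towards C8. On the forecaster's reasoning, both frontier pictures should then bring N6 to C1. That pairing would also put O2 on C8, directly beside boron. The forecaster expected that a lone pair of O2 would lean into the empty orbital on boron. The forecaster judged that the rival path would place the oxygen at the methyl carbon with no boron available to it. The forecaster expected that the methyl-bearing carbon at nitrogen path would have the lower barrier, and it guessed a figure for the gap as well.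

Unless something else is named, an energy here is an electronic energy at ωB97M-V/def2-TZVP on geometries from B3LYP-D3(BJ)/def2-SVP in the gas phase and a barrier is counted from the separated molecules. On the order of the two barriers, the blind forecast that the methyl-bearing carbon at nitrogen path would have the lower barrier does not hold: the barrier in electronic energy above the separated molecules at ωB97M-V/def2-TZVP//B3LYP-D3(BJ)/def2-SVP in the gas phase on the methyl-bearing carbon at oxygen path, 25.7 kcal/mol, is lower than that on the methyl-bearing carbon at nitrogen path, 27.5 kcal/mol. The blind forecast of 3.0 kcal/mol for the gap by which the methyl-bearing carbon at nitrogen path would lie below the other, both barriers taken in electronic energy above the separated molecules at ωB97M-V/def2-TZVP//B3LYP-D3(BJ)/def2-SVP in the gas phase, came out 4.8 kcal/mol too large.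

Both paths reach a transition state in which the reacting atoms form a ring of five atoms. The bond orders are of Wiberg's kind, in the IAO basis, at B3LYP-D3(BJ)/def2-SVP. Taking the paths in turn, the calculation finds O2-C1 at 2.05 Å and N6-C8 at 2.05 Å at the transition state of the methyl-bearing carbon at oxygen path. The rival saddle point has O2-C8 at 2.13 Å and N6-C1 at 1.94 Å at the transition state of the methyl-bearing carbon at nitrogen path.

With both saddle points described, the methyl-bearing carbon at oxygen path is favoured over the methyl-bearing carbon at nitrogen path, of the paths computed. The barrier in electronic energy above the separated molecules at ωB97M-V/def2-TZVP//B3LYP-D3(BJ)/def2-SVP in the gas phase of the methyl-bearing carbon at oxygen path lies 1.8 kcal/mol below that of the methyl-bearing carbon at nitrogen path.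

How far have the forming bonds come at the two saddle points? The mean share of their change in bond order that the two forming bonds have made at the transition state of the methyl-bearing carbon at nitrogen path, 42%, and that at the transition state of the methyl-bearing carbon at oxygen path, 41%, are about the same. Where do the saddle points stand along their paths? The transition state is central in both paths. How evenly do the two forming bonds share the change? The synchronicity at the transition state of the methyl-bearing carbon at nitrogen path, 0.82, is smaller than that at the transition state of the methyl-bearing carbon at oxygen path, 0.94.

The ring products come next: the reaction energy in electronic energy between the separate, relaxed molecules of the two sides at ωB97M-V/def2-TZVP//B3LYP-D3(BJ)/def2-SVP in the gas phase on the methyl-bearing carbon at nitrogen path, -9.7 kcal/mol, is higher than that on the methyl-bearing carbon at oxygen path, -11.2 kcal/mol. The method behind the geometries supplies a second pair of barriers, and the barrier in electronic energy above the separated molecules at B3LYP-D3(BJ)/def2-SVP in the gas phase on the methyl-bearing carbon at nitrogen path, 21.7 kcal/mol, is higher than that on the methyl-bearing carbon at oxygen path, 20.3 kcal/mol.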